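Both starting materials share one fused skeleton. In `C=C(N)[C:2]12O[N:5]1[C:9](O)=[CH:3]2` and in `CC(C)[C:2]12O[N:5]1[C:9](O)=[CH:3]2` the carbon C2 is a saturated bridgehead bonded to the ring oxygen, to N5, to C3 and to one outside group. C2, the oxygen and N5 make up a ring of three atoms, and C9 carries a hydroxyl group in both cases. In the step itself C2-N5 breaks, which leaves the five-membered ring of `C=C(N)c1cc(O)no1` or `CC(C)c1cc(O)no1`. The whole reaction of the 1-aminovinyl member is `C=C(N)[C:2]12O[N:5]1[C:9](O)=[CH:3]2>>C=C(N)[c:2]1o[n:5][c:9](O)[cH:3]1`.

The one thing changed is the group on C2: a 1-aminovinyl group in one case, an isopropyl group in the other. It sits directly on an atom that gives up a bond.

What would a chemist make of this from the drawings alone? The forecaster reasoned that the driving force would be common to both members. It reasoned that any difference should come from how the group on C2 treats the stretched structure. The forecaster pictured C2 flattening as its bond to nitrogen stretches, and it thought that a group with a double bond of its own could conjugate with the emerging p orbital there. The isopropyl group was expected to offer much weaker help. In the reactant, where C2 is saturated, the two groups were expected to behave almost alike. The forecaster also judged that this conjugation would be only partly developed at the transition state, so the advantage should be moderate.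

Before any energy is quoted, the convention: what follows is electronic energy at ωB97M-V/def2-TZVP on geometries from B3LYP-D3(BJ)/def2-SVP in the gas phase wherever nothing else is named, with each barrier counted from the minimum at the reactant end of the path. On the order of the two barriers: the blind forecast that the 1-aminovinyl member would have the lower barrier holds: the barrier in electronic energy above the minimum at the reactant end of the path at ωB97M-V/def2-TZVP//B3LYP-D3(BJ)/def2-SVP in the gas phase for the 1-aminovinyl member, 18.2 kcal/mol, is lower than that for the isopropyl member, 21.3 kcal/mol. From one member to the other, the barrier in electronic energy above the minimum at the reactant end of the path at ωB97M-V/def2-TZVP//B3LYP-D3(BJ)/def2-SVP in the gas phase of the isopropyl member lies 3.1 kcal/mol above that of the 1-aminovinyl member. On the size of that gap: the blind forecast of 3.0 kcal/mol for the gap by which the 1-aminovinyl member would lie below the other, both barriers taken in electronic energy above the minimum at the reactant end of the path at ωB97M-V/def2-TZVP//B3LYP-D3(BJ)/def2-SVP in the gas phase, came out 0.1 kcal/mol too small, which counts as a hit.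

Now the two transition states. For what comes next, by bond order is meant the Wiberg bond order in the IAO basis, by charge the IAO charge, at B3LYP-D3(BJ)/def2-SVP. The bond to ask about is C2-N5, and the calculation finds that the two members are about the same in the share of its change in bond order that C2-N5 has made and the charge on N5, all at the transition state. As for the position along the path, the transition state is late in both members. The group stands on C2, and there the calculation finds that the charge on C2 at the transition state of the 1-aminovinyl member, 0.41 e, is more negative than that at the transition state of the isopropyl member, 0.45 e. At the far end of the step, the reaction energy in electronic energy between the minima at the two ends of the path at ωB97M-V/def2-TZVP//B3LYP-D3(BJ)/def2-SVP in the gas phase for the 1-aminovinyl member, -68.9 kcal/mol, is lower than that for the isopropyl member, -66.8 kcal/mol.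

The geometry's own method gives a barrier for the 1-aminovinyl member of 15.6 kcal/mol in electronic energy above the minimum at the reactant end of the path at B3LYP-D3(BJ)/def2-SVP in the gas phase. For the other compound it gives a barrier for the isopropyl member of 20.6 kcal/mol in electronic energy above the minimum at the reactant end of the path at B3LYP-D3(BJ)/def2-SVP in the gas phase.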